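`[H]/[O+:3]=[C-:4]\[OH:5].[H]/N=C(\N)[C:6]#[CH:7]`

C4-C6 forms, C7-H5 forms, and O5-H5 breaks. These are the three events that turn `[H]/[O+:3]=[C-:4]\[OH:5]` and `[H]/N=C(\N)[C:6]#[CH:7]` into `[H]/N=C(\N)[C:6](=[CH2:7])[C:4](=[O:5])[OH:3]`.

What does each partner bring? In the drawn structure of the small molecule, C4 bears a formal negative charge and stands between two oxygen atoms, O3 with a formal positive charge and O5, which holds H5. In the other molecule the triple bond C6-C7 hangs on an amidine carbon, and C7 is its terminal end with one hydrogen of its own.

What do the drawn structures show around the three events? C4-O5 rises to a double bond, C4-O3 drops to a single bond, and the triple bond C6-C7 drops to a double bond. The product is a carboxylic acid whose carbon C4 sits on C6, and C7 has become a methylene end.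

Which atoms are tied up at the saddle point? Five of the six named atoms form a ring there: C4, O5, H5, C7 and C6. O3 stands outside this ring, and with it the changing bond C4-O3.

How is an energy to be read in what comes next? The convention is this: unless something else is named, an energy here is an electronic energy at B3LYP-D3(BJ)/def2-SVP in the gas phase, and a barrier is counted from the separated molecules. The saddle point was located at B3LYP-D3(BJ)/def2-SVP, and every other level named below is a single point on the structures found there.

What part of the barrier belongs to the dispersion term? In the calculation, at B3LYP-D3(BJ)/def2-SVP, in electronic energy, the D3(BJ) dispersion term lowers the barrier, counted from the separated molecules, by 4.1 kcal/mol.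

What does the change to the first of the two remaining levels do? Here going from B3LYP-D3(BJ)/def2-SVP to M06-2X/def2-TZVP//B3LYP-D3(BJ)/def2-SVP, in electronic energy in the gas phase, raises the barrier, counted from the separated molecules, by 8.1 kcal/mol.

And the change to the second? For this one, going from B3LYP-D3(BJ)/def2-SVP to ωB97M-V/def2-TZVP//B3LYP-D3(BJ)/def2-SVP, in electronic energy in the gas phase, raises the barrier, counted from the separated molecules, by 7.9 kcal/mol.

How high, then, does the saddle point stand at each of the four levels? The computed values are these: with the saddle point and the minima on both sides kept as optimised at B3LYP-D3(BJ)/def2-SVP, the barrier in electronic energy above the separated molecules in the gas phase comes to 2.6 kcal/mol at B3LYP-D3(BJ)/def2-SVP, 6.7 kcal/mol at B3LYP/def2-SVP, 10.7 kcal/mol at M06-2X/def2-TZVP and 10.4 kcal/mol at ωB97M-V/def2-TZVP.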